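How close can a forecast made from the structures alone come to the barrier and the transition state of this reaction, `c1ccc([C:4]#[N+:1][S-:8])cc1.Clc1ccc([C:6]#[CH:3])cc1>>Clc1ccc(-[c:6]2[s:8][n:1][c:4](-c3ccccc3)[cH:3]2)cc1`?

Let us begin with what the forecaster could see. It had the two structures, the bonds that change, the level, the medium and the question, and it had no number from the calculation. So the reasoning started where yours would start, with the drawing.

The step drawn here, read from left to right, is a 1,3-dipolar cycloaddition of a nitrile sulfide to an alkyne. Partner A is `[S-:8][N+:1]#[C:4]c1ccccc1`, which bears N1, C4 and S8, and partner B is `[CH:3]#[C:6]c1ccc(Cl)cc1`, which bears C3 and C6. In partner A a phenyl ring is attached to C4, and the chain runs from C4 through N1 to S8, with a formal positive charge on nitrogen and a formal negative charge on sulfur. In partner B, C3 is the terminal alkyne carbon with its hydrogen, and C6 bears the chlorophenyl ring. Two bonds form, C4-C3 and S8-C6. The product holds a five-membered ring of one sulfur, one nitrogen and three carbons.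

The forecaster reasoned that a dipole of this kind was high in energy and weakly bound, so the addition should be fast. It reasoned that the stabilisation gained in the new ring and the easy approach of the two ends should both help. The phenyl group on C4 was thought to make the dipole a little less reactive. The forecaster expected the chlorophenyl group on C6 to help the alkyne accept electron density from the sulfur end. The forecaster concluded with a definite figure for the barrier.

The forecaster reasoned that C4-C3 would join two small atoms at a terminal carbon, so it should form from close in. The forecaster thought that a large soft sulfur atom meeting a substituted carbon should bond from farther out. The forecaster judged both distances to be still stretched and the ring to be partly formed, and it concluded that the transition state would be central.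

Now to what the calculation gives. Unless something else is named, an energy here is an electronic energy at PBE0-D3(BJ)/def2-TZVP on geometries from B3LYP-D3(BJ)/def2-SVP in the gas phase and a barrier is counted from the separated molecules. For the whole step it finds a reaction energy that comes to -89.3 kcal/mol in electronic energy between the separate, relaxed molecules of the two sides at PBE0-D3(BJ)/def2-TZVP//B3LYP-D3(BJ)/def2-SVP in the gas phase. Along the path the bonds change in one stage.

How high is the pass between the two ends? The first figure is a 6.7 kcal/mol barrier in electronic energy above the separated molecules at B3LYP-D3(BJ)/def2-SVP in the gas phase. Next comes an 8.3 kcal/mol barrier in electronic energy above the separated molecules at PBE0-D3(BJ)/def2-TZVP//B3LYP-D3(BJ)/def2-SVP in the gas phase. The blind forecast of 13.0 kcal/mol for the barrier in electronic energy above the separated molecules at PBE0-D3(BJ)/def2-TZVP//B3LYP-D3(BJ)/def2-SVP in the gas phase was 4.7 kcal/mol too high.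

What does it cost the partners to reach that geometry? The electronic distortion energy of partner A at B3LYP-D3(BJ)/def2-SVP in the gas phase, 12.2 kcal/mol, is larger than that of partner B, 6.6 kcal/mol. What do the distorted partners offer in return? Between them stands an electronic interaction energy of -12.2 kcal/mol between the two distorted partners at the transition state at B3LYP-D3(BJ)/def2-SVP in the gas phase. The orbitals of the separate partners come next. The gap from the HOMO of partner A to the LUMO of partner B at B3LYP-D3(BJ)/def2-SVP, 4.4 eV, and the gap from the HOMO of partner B to the LUMO of partner A at B3LYP-D3(BJ)/def2-SVP, 4.6 eV, are about the same.

Now the geometry, beginning with the end of the path. In the ring the calculation has C4-C3 at 1.43 Å at the product end of the path and S8-C6 at 1.74 Å. Back at the saddle point, the carbon-carbon contact comes in. The optimised structure has C4-C3 at 2.23 Å at the transition state. The forecast of 2.27 Å for C4-C3 was 0.04 Å too long, which counts as a hit. The sulfur-carbon contact is the other distance. There the same structure has S8-C6 at 2.91 Å. The forecast of 2.60 Å for S8-C6 was 0.31 Å too short.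

How far have the bonds come at that point? For this question, by bond order is meant the Wiberg bond order in the IAO basis, by charge the IAO charge, at B3LYP-D3(BJ)/def2-SVP. The two new contacts come out as C4-C3 with a bond order of 0.26 at the transition state and S8-C6 with a bond order of 0.16. The bonds that the partners brought along stand as C4-N1 with a bond order of 2.14 and C3-C6 with a bond order of 2.57. As for charge, partner A has given up 0.04 e of charge at the transition state, and partner B has taken up 0.04 e of charge at the transition state. C4-C3 stands at 21% of its change in bond order at the transition state, and S8-C6 stands at 14% of its change in bond order. The two forming bonds have made 18% of their change in bond order on average, with a synchronicity of 0.81 at the transition state. The blind forecast that the transition state would be central does not hold: this is an early transition state.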